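Question: for the step `O=[N+:7]([O-])[C@H:3](c1ccco1)[C:5](=[O:2])[O-:4]>>[O:2]=[C:5]=[O:4].[O-][N+:7]([O-])=[CH:3]c1ccco1`, what does "the barrier" mean, and which numbers can be quoted for one and the same saddle point?

Answer: C5-C3 is the one bond that has to break, and no bond is drawn as forming. O4-C5 rises to a double bond, C3-N7 rises to a double bond, and the double bond from N7 to oxygen drops to a single bond. C3 carries the furan ring, the nitro group and the carboxylate group; in the products C5 stands with O2 and O4, and C3 stays bonded to N7 and the ring. The step drawn here, read from left to right, is a loss of carbon dioxide from a nitroacetate anion.

How high is the saddle point above the reactant? How far does that number move with the kind of energy, and from which point is it counted?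

What follows is electronic energy at ωB97M-V/def2-TZVP on geometries from B3LYP-D3(BJ)/ma-def2-SVP (with p functions on hydrogen) in a conductor-like polarizable continuum model of water, with each barrier counted from the reactant at its lowest located minimum, wherever nothing else is named; the geometries were optimised in that medium too. The step then has a 15.0 kcal/mol barrier in electronic energy above the reactant at its lowest located minimum at ωB97M-V/def2-TZVP//B3LYP-D3(BJ)/ma-def2-SVP (with p functions on hydrogen) in a conductor-like polarizable continuum model of water. The zero-point term comes next, and the step has a 13.3 kcal/mol barrier in electronic energy with zero-point energy above the reactant at its lowest located minimum at ωB97M-V/def2-TZVP//B3LYP-D3(BJ)/ma-def2-SVP (with p functions on hydrogen) in a conductor-like polarizable continuum model of water. Enthalpy is the next kind, with a 13.4 kcal/mol barrier in enthalpy above the reactant at its lowest located minimum at ωB97M-V/def2-TZVP//B3LYP-D3(BJ)/ma-def2-SVP (with p functions on hydrogen) in a conductor-like polarizable continuum model of water. The free energy of activation is the difference in Gibbs free energy between the saddle point and the reactant, the quantity that enters the rate constant of transition-state theory. Free energy gives the step a 12.3 kcal/mol barrier in free energy (harmonic, 1 atm) above the reactant at its lowest located minimum at ωB97M-V/def2-TZVP//B3LYP-D3(BJ)/ma-def2-SVP (with p functions on hydrogen) in a conductor-like polarizable continuum model of water. The barrier, counted from the reactant at its lowest located minimum, falls by 2.7 kcal/mol when free energy (harmonic, 1 atm) takes the place of electronic energy at B3LYP-D3(BJ)/ma-def2-SVP (with p functions on hydrogen) in a conductor-like polarizable continuum model of water. The low modes are the next thing to vary, and their treatment gives the step a 12.8 kcal/mol barrier in free energy (low modes after Grimme, 1 atm) above the reactant at its lowest located minimum at ωB97M-V/def2-TZVP//B3LYP-D3(BJ)/ma-def2-SVP (with p functions on hydrogen) in a conductor-like polarizable continuum model of water. The standard state comes last, and the step has a 12.3 kcal/mol barrier in free energy (harmonic, 1 M) above the reactant at its lowest located minimum at ωB97M-V/def2-TZVP//B3LYP-D3(BJ)/ma-def2-SVP (with p functions on hydrogen) in a conductor-like polarizable continuum model of water. With the treatment of low modes kept, the same switch gives a 12.8 kcal/mol barrier in free energy (low modes after Grimme, 1 M) above the reactant at its lowest located minimum at ωB97M-V/def2-TZVP//B3LYP-D3(BJ)/ma-def2-SVP (with p functions on hydrogen) in a conductor-like polarizable continuum model of water.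

From where is the barrier counted? Every barrier so far shares its zero. The path has a starting point of its own, and from there the step has a 15.0 kcal/mol barrier in electronic energy above the minimum at the reactant end of the path at ωB97M-V/def2-TZVP//B3LYP-D3(BJ)/ma-def2-SVP (with p functions on hydrogen) in a conductor-like polarizable continuum model of water.

Where does the step lead? The path has a reaction energy that comes to 1.5 kcal/mol in electronic energy between the minima at the two ends of the path at B3LYP-D3(BJ)/ma-def2-SVP (with p functions on hydrogen) in a conductor-like polarizable continuum model of water. The step has a reaction energy that comes to 4.4 kcal/mol in electronic energy between the minima at the two ends of the path at ωB97M-V/def2-TZVP//B3LYP-D3(BJ)/ma-def2-SVP (with p functions on hydrogen) in a conductor-like polarizable continuum model of water.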